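The forecaster has the structures and the list of bonds that change, and it has no number from the calculation. It cannot see an energy or a length; it can only look at the drawing. Let us put that drawing on the board: `c1c(C(=O)O)c(=O)c2cc(F)c(N3CC(C3)C[N:4](CC)CCC[CH2:6][Br:7])c(F)c2n1C1CC1>>C1C[CH2:6][N+:4](C1)(CC1CN(C1)c1c(c2c(c(=O)c(C(O)=O)cn2C2CC2)cc1F)F)CC.[Br-:7]`. The drawing shows a ring closure in which an amine expels bromide from its own chain. N4 carries an ethyl group, a methylene arm and a chain of four carbons that ends in C6 and Br7. The methylene arm reaches a four-membered ring with a second nitrogen, and that nitrogen is bonded to the large fused ring system. N4-C6 forms and C6-Br7 breaks. The product is a cation with a five-membered ring around its positive nitrogen, beside a bromide anion.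

What does the forecaster make of this drawing? The forecaster reasoned that a neutral molecule would become a separated cation and anion, with nothing in the gas phase to ease the developing charges. That should make the step hard. The transition state should carry substantial charge separation. The carbon-bromine bond should be well stretched there, and the new nitrogen-carbon bond should be fairly advanced. The forecaster pictured that new bond as clearly longer than its final length. The forecaster argued that a fairly basic amine nitrogen, a good leaving group and an unhindered primary carbon would lower the cost. The forecaster assumed high barriers for simple neutral amine and halide substitutions in the gas phase, and it reasoned that the intramolecular arrangement with a good leaving group would bring this one down.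

Let us turn now to the calculation. Behind both energies and geometries stands a neural network potential, OrbMol v2. Counting starts at the path's first minimum, with gas-phase electronic energy. How high is the saddle point? The computation gives a barrier that comes to 24.5 kcal/mol. The blind guess of 24.0 kcal/mol for the barrier lies 0.5 kcal/mol under the calculated value. For the two sides of the step we write down a reaction energy that comes to -3.6 kcal/mol from the first minimum to the last, the products staying together as an ion pair. The path began from one initial conformer.

Next, the two changing bonds. Bond orders are Wiberg values, by GFN2-xTB. On the board go N4-C6 with a bond order of 0.33 in the transition state and C6-Br7 with a bond order of 0.54. The carbon-bromine bond comes next, with C6-Br7 at 1.95 Å at the reactant end of the path and a C6-Br7 distance of 2.50 Å in the transition structure. The forecast of 2.57 Å for C6-Br7 is 0.07 Å longer than the calculated value. For the forming bond we write an N4-C6 distance of 1.51 Å in the path's last minimum and an N4-C6 distance of 2.03 Å at the saddle. The forecast of 2.03 Å for N4-C6 is exactly the calculated value. The potential was trained to match ωB97M-V in def2-TZVPD.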